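The forecaster thought at once of a single moving group when it saw the structures of this step. The step as drawn is `C=[C:3]=[C:7](C)[O:2][C:9](C)(C)[CH3:6]>>C=[C:3](/[C:7](C)=[O+:2]\[C-:9](C)C)[CH3:6]`. On the left stands an allene: a methylene end joined to C3, C3 joined to C7, and two double bonds in a row. C7 carries a methyl group and the oxygen O2. O2 leads on to C9, the quaternary carbon of a tert-butyl group, and C6 is one of the three methyl carbons on C9. On the right C6 is bonded to C3, and C9 keeps two methyl groups. C7 now joins C3 by a single bond and O2 by a double bond. The drawing puts a plus charge on O2 and a minus charge on C9. So C6-C3 forms, C9-C6 breaks, and C7-C3 drops to a single bond.

The forecaster reasoned, mistakenly, that C6 would have to leave C9 as an anionic fragment; as drawn, the bonding pair stays on C9 and does not go with the methyl. It judged the charged product to be poorly stabilized. The forecaster assumed that no lone pair or pi system stood ready to help at C6. It pictured C6 bridged between C9 and C3 on two long partial bonds. The forecaster reasoned that a product so far uphill should pull the transition state toward itself. That would make the transition state late. The new bond C6-C3 should already be fairly short, and the breaking bond C9-C6 should be stretched further. The barrier was expected to combine the cost of the methyl's transit with the cost of building separated charges.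

Now for the calculation, beginning with the bond that has to go. The optimised structures have C6 on C9 with a C9-C6 distance of 1.53 Å at the reactant end of the path. The breaking bond then stands at a C9-C6 distance of 2.09 Å at the transition state. The forecast of 2.20 Å for C9-C6 came out 0.11 Å too long, which counts as a hit. On the receiving side, the new bond shows a C6-C3 distance of 1.99 Å. The forecast of 1.95 Å for C6-C3 came out 0.04 Å too short, which counts as a hit. Its finished form has a C6-C3 distance of 1.52 Å at the product end of the path.

Next comes the price of the move. For the energies, energies are given in electronic energy at ωB97M-V/def2-TZVP//B3LYP-D3(BJ)/def2-SVP in the gas phase, unless something else is named, and a barrier is counted from the minimum at the reactant end of the path. The step as a whole comes with a reaction energy of 41.3 kcal/mol in electronic energy between the minima at the two ends of the path at ωB97M-V/def2-TZVP//B3LYP-D3(BJ)/def2-SVP in the gas phase. The climb comes out as a barrier in electronic energy above the minimum at the reactant end of the path at ωB97M-V/def2-TZVP//B3LYP-D3(BJ)/def2-SVP in the gas phase that comes to 71.5 kcal/mol. The blind forecast of 68.0 kcal/mol for the barrier in electronic energy above the minimum at the reactant end of the path at ωB97M-V/def2-TZVP//B3LYP-D3(BJ)/def2-SVP in the gas phase came out 3.5 kcal/mol too low.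

How far have the bonds come at the top of that climb? For this question, by bond order is meant the Wiberg bond order in the IAO basis, by charge the IAO charge, at B3LYP-D3(BJ)/def2-SVP. The new bond shows a C6-C3 bond order of 0.49 at the transition state, and the old one shows a C9-C6 bond order of 0.48. The two bonds around the oxygen and the allene come with a C9-O2 bond order of 1.07 and a C7-C3 bond order of 1.53. The carbon that loses the methyl carries 0.25 e on C9 at the reactant end of the path and 0.22 e on C9 at the transition state. The receiving carbon carries -0.10 e on C3 at the reactant end of the path and -0.03 e on C3 at the transition state. Progress can also be read as a share of each bond's whole change. C6-C3 stands at 48% of its change in bond order, and C9-C6 stands at 52% of its change in bond order. On average the two forming and breaking bonds stand at 50% of their change in bond order, with a synchronicity of 0.96 at the transition state. The blind forecast that the transition state would be late does not hold: the transition state is central.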